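Notes to self, starting with what hangs on the reacting ends in `C1C[C:4]([CH:2]=[CH2:9])=[CH:1]C1.COC[CH:6]=[S:7]>>COC[C@H:6]1[CH2:9][CH:2]=[C:4]2CCC[C@H:1]2[S:7]1`. The left molecule, `[CH2:9]=[CH:2][C:4]1=[CH:1]CCC1`, is a cyclopentene with a vinyl group on C4. C9 is the vinyl's terminal methylene and C2 its inner carbon, while C1 is the ring alkene carbon, carrying one hydrogen and a ring methylene. The partner, `COC[CH:6]=[S:7]`, has C6 doubly bonded to S7, and C6 also holds one hydrogen and a methoxymethyl group. The step drawn here, read from left to right, is a hetero-Diels-Alder reaction of a diene with a thiocarbonyl compound.

The right side is `COC[C@H:6]1[CH2:9][CH:2]=[C:4]2CCC[C@H:1]2[S:7]1`, a bicycle: a six-membered ring of C6, C9, C2, C4, C1 and S7, fused to the original five-membered ring along C4-C1. Two bonds form: C9-C6 and C1-S7. No atom pair loses its bond outright; what goes are the double bonds. C6-S7 drops to a single bond, C9-C2 drops to a single bond, C4-C1 drops to a single bond, and C2-C4 rises to a double bond. C6 and C1 are the two stereocentres as drawn, C6 bearing the methoxymethyl group and C1 sitting at the ring fusion.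

The energies are electronic, in the gas phase; the geometries come from B3LYP-D3(BJ)/def2-SVP and stay the same at both levels; reaction energies are differences between the separate, relaxed molecules of the two sides. The reaction energy of this step is -42.1 kcal/mol at B3LYP-D3(BJ)/def2-SVP, -44.4 kcal/mol at ωB97M-V/def2-TZVP: the reaction energy shifts by -2.3 kcal/mol. Within the class, over 160 counted steps, the median shift is -3.8 kcal/mol and eight of ten fall between -5.9 kcal/mol and -1.6 kcal/mol; not among those counted, this step lies inside that span. On a further step of the class, the class's rule gives that step's reaction energy at ωB97M-V/def2-TZVP as the one at B3LYP-D3(BJ)/def2-SVP less 3.8 kcal/mol, usually to within 2.2 kcal/mol, as far as that span reaches from the median; such a margin covers the move from one level to the other and says nothing of the error left at the second; in this class the margin exceeds half of the median shift (2.2 kcal/mol against 3.8 kcal/mol): eight of ten counted steps shift the same way, by anything from -5.9 kcal/mol to -1.6 kcal/mol, so the rule gives the direction rather than the size. Applied to this step, the rule turns -42.1 kcal/mol into -45.9 kcal/mol (less 3.8 kcal/mol), against -44.4 kcal/mol at ωB97M-V/def2-TZVP, 1.5 kcal/mol away, inside the margin; taken over unchanged, the value at B3LYP-D3(BJ)/def2-SVP would lie 2.3 kcal/mol from the one at ωB97M-V/def2-TZVP.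

How often such an estimate holds was counted on some computed cases of the class; for further cases it may hold less often.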